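Which bonds have to be made and broken in `C1CC1[N+:3](=[CH2:1])[O-:4].COC[N:2]=[CH2:6]>>COC[N:2]1[CH2:1][N:3](C2CC2)[O:4][CH2:6]1`? C1-N2 and O4-C6 form, while C1-N3 and N2-C6 each drop to a single bond. The step drawn here, read from left to right, is a 1,3-dipolar cycloaddition of a nitrone to an imine. What do you have on the left, then? The nitrone has its formal positive charge on N3 and its formal negative charge on O4, and C1 is a methylene end. N3 also bears a cyclopropyl group. And its partner? In the imine, the nitrogen N2 carries a methoxymethyl group, and C6 is a second methylene end. Now look at the right-hand side, where you find one neutral molecule with a ring of five atoms. Where has each atom of the two partners ended up? C1 stands between the two nitrogens, N2 and N3, and C6 stands between N2 and O4. What does each nitrogen carry? You can count three single bonds on N2: to C1, to C6 and to the methoxymethyl group. You can also count three single bonds on N3: to C1, to O4 and to the cyclopropyl group. The formal charges of the nitrone are gone from N3 and O4.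

Reaction energies are differences between the separate, relaxed molecules of the two sides; one set of geometries, optimised at B3LYP-D3(BJ)/def2-SVP, serves both levels; the energies are electronic, in the gas phase. For this step the calculation gives a reaction energy of -26.2 kcal/mol at B3LYP-D3(BJ)/def2-SVP and of -28.9 kcal/mol at ωB97M-V/def2-TZVP; the shift is -2.7 kcal/mol. Among the 73 steps counted for this class, the median shift is -2.9 kcal/mol and eight of ten fall between -5.4 kcal/mol and -1.5 kcal/mol; this step is among those counted and lies inside that span. On a further step of the class, take 2.9 kcal/mol off the value at B3LYP-D3(BJ)/def2-SVP, and the result estimates that step's reaction energy at ωB97M-V/def2-TZVP, give or take 2.5 kcal/mol, as far as that span reaches from the median; it is the shift's spread that the margin measures: how near either level comes to the true value is another matter; the margin, 2.5 kcal/mol, is more than half of the median's 2.9 kcal/mol: the rule tells which way the reaction energy shifts rather than by how much. For this step the rule yields -26.2 kcal/mol less 2.9 kcal/mol, that is -29.1 kcal/mol, where ωB97M-V/def2-TZVP gives -28.9 kcal/mol, 0.2 kcal/mol away, inside the margin; the rule aside, 2.7 kcal/mol separates the value at B3LYP-D3(BJ)/def2-SVP from the value at ωB97M-V/def2-TZVP.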